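Which bonds have to be made and broken in `CC(C)/[CH:1]=[S+:8]/[O-:7].C[C:4](C(=O)C(F)(F)F)=[CH2:9]>>CC(C)[C@@H:1]1[S:8][O:7][C@:4](C)(C(=O)C(F)(F)F)[CH2:9]1`? C1-C9 forms and O7-C4 forms. C1-S8 drops to a single bond, and C9-C4 drops to a single bond. S8-O7 is drawn as a single bond on both sides of the arrow.

Which atoms meet? One reactant, `CC(C)/[CH:1]=[S+:8]/[O-:7]`, offers a chain of three atoms, C1, S8 and O7, with a double bond between C1 and S8, a formal positive charge on S8 and a formal negative charge on O7. C1 bears an isopropyl group and one hydrogen. The other reactant, `[CH2:9]=[C:4](C)C(=O)C(F)(F)F`, has its double bond between C4 and C9. C9 is a methylene end, and C4 carries a methyl group and a trifluoroacetyl group. The two ends of the chain each take one end of that double bond: C1 joins the methylene end C9, and O7 joins the substituted carbon C4.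

What does the product look like? It is `CC(C)[C@H:1]1[CH2:9][C@@:4](C)(C(=O)C(F)(F)F)[O:7][S:8]1`. Reading round its five-membered ring gives C1, S8, O7, C4, C9 and back to C1. The formal charges on S8 and O7 are gone, and S8 has two single bonds, one to C1 and one to O7. C4 now holds O7, C9, the methyl group and the trifluoroacetyl group, and it bears no hydrogen. C1 holds the isopropyl group, its hydrogen, S8 and C9. The carbonyl group of the trifluoroacetyl substituent is the same on both sides of the arrow.

How many steps does this take? Both new bonds belong to the same step. In the calculation, the reacting atoms form a ring of five atoms at the saddle point, and its shape is endo, with the trifluoroacetyl carbonyl group s-trans to the reacting C9-C4 double bond.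

How high is the barrier to that saddle point?

Each number in a solvent rests on single points at the gas-phase geometries, in electronic energy at B3LYP-D3(BJ)/def2-SVP, and is set against the gas phase; the barrier is counted from the complex of the two partners; up to 0.5 kcal/mol counts as about the same. The calculation finds a barrier of 11.6 kcal/mol in the gas phase.

Acetonitrile lowers the barrier by 0.4 kcal/mol in the conductor-like model and lowers it by 0.8 kcal/mol in SMD: the first counts as about the same as in the gas phase.

Toluene lowers the barrier by 0.2 kcal/mol in the conductor-like model and lowers it by 0.3 kcal/mol in SMD: both count as about the same as in the gas phase.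

Between the two solvents in the conductor-like model the barrier differs by 0.2 kcal/mol, which counts as about the same.

By charge is meant the IAO charge. The labelled atoms are C1, S8 and O7 of the three-atom chain and C4 and C9 of the other reactant; at them C1-C9 forms, O7-C4 forms, C1-S8 drops to a single bond, C9-C4 drops to a single bond, and S8-O7 stands as a single bond in both drawings.

At the transition state the labelled atoms bear 0.33 e less charge, signs aside, than at the reactant end of the path. In every 100 steps computed alike whose labelled atoms bear over 0.10 e less charge, signs aside, at the transition state, acetonitrile in the conductor-like model lowers the barrier in 31, raises it in 34 and leaves it about the same in 35: this step belongs to the 35 with about the same barrier; in SMD acetonitrile lowers this step's barrier. B3LYP-D3(BJ)/def2-SVP puts this step's gas-phase barrier too low: on the same geometries ωB97M-V/def2-TZVP gives 20.6 kcal/mol.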